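`COC(=O)[N-:3]/[N+:2](C)=[N:1]/C.C[CH:9]=[CH2:8]>>COC(=O)[N:3]1[N:2](C)[N:1](C)[C@@H:9](C)[CH2:8]1`

`C/[N:1]=[N+:2](\C)[N-:3]C(=O)C(F)(F)F.C[CH:9]=[CH2:8]>>C[N:1]1[N:2](C)[N:3](C(=O)C(F)(F)F)[CH2:8][C@@H:9]1C`

One class holds both reactions shown: taken from left to right as drawn, either one is a 1,3-dipolar cycloaddition of an azimine to an alkene.

The single change between the two reactions is the group on N3: a methoxycarbonyl group in the methoxycarbonyl member, a trifluoroacetyl group in the trifluoroacetyl member. On the left-hand side of each stand two molecules: an azimine with the nitrogen chain N1, N2, N3, and propene, whose C9 carries a methyl group and whose C8 is the methylene end. The azimine is drawn with a positive charge on N2 and a negative charge on N3. On the right-hand side stands one neutral molecule, a saturated five-membered ring of N1, N2, N3, C8 and C9. That side has two bonds the left-hand side lacks: N1-C9 and N3-C8 are new, and they tie the alkene to both ends of the nitrogen chain. Nothing is severed as drawn, but N1-N2 drops to a single bond and C9-C8 drops to a single bond, and the two formal charges are gone. On the left-hand side the changed group is attached through its carbonyl carbon to N3, directly on an atom that takes a new bond. On the right-hand side it stands on that same N3, now a ring atom bonded to C8.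

A reaction energy is, for both members, the difference between the separate, relaxed molecules of the two sides, left-hand side subtracted from right-hand side; the four numbers rest on the structures optimised at B3LYP-D3(BJ)/def2-SVP, on which the harmonic frequencies are computed at the same level; two reaction energies within 1.0 kcal/mol of each other are too close to call; otherwise the more negative one is named as the lower; neither the level nor the medium changes: each number is a reaction energy at B3LYP-D3(BJ)/def2-SVP in the gas phase; a molecule's zero-point-corrected energy takes in, beside the electronic energy, the energy that its harmonic vibrations keep at absolute zero.

In electronic energy the reaction energy of the methoxycarbonyl member is -47.3 kcal/mol and that of the trifluoroacetyl member -44.8 kcal/mol: a difference of 2.5 kcal/mol, and the methoxycarbonyl member lies lower.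

Taken in the zero-point-corrected energy, the reaction energy is -42.5 kcal/mol in the methoxycarbonyl member's case and -39.7 kcal/mol in the trifluoroacetyl member's: a difference of 2.8 kcal/mol, and the methoxycarbonyl member lies lower.

Subtracting the methoxycarbonyl member's reaction energy from the trifluoroacetyl member's gives the energy of a formal exchange: the trifluoroacetyl member's reaction forwards, the methoxycarbonyl member's backwards.

The methoxycarbonyl member's reaction energy shifts by +4.8 kcal/mol between electronic energy and the zero-point-corrected energy; the trifluoroacetyl member's shifts by +5.1 kcal/mol: the difference goes from +2.5 kcal/mol to +2.8 kcal/mol, a change of 0.3 kcal/mol.

For 289 pairs from 214 reactions of the class, 0.2 kcal/mol is the median size of a difference's change, 4.7 kcal/mol that of a reaction energy's shift; in eight pairs out of ten the change is 0.5 kcal/mol or less; 224 pairs can be ranked in electronic energy, and in the zero-point-corrected energy the ranking is unchanged in 217, reversed in none and lost, as too close, in 7; that count includes this pair.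

If a further pair from the class is to be judged, take the difference as it stands in electronic energy and use that value in the zero-point-corrected energy: eight pairs out of ten stay within 0.5 kcal/mol; the ranking is kept in 217 of 224 ranked pairs; for a single reaction energy the median shift is 4.7 kcal/mol, two times the difference's 0.2 kcal/mol or more; what is measured is the change of the kind of energy, not the error of the harmonic treatment.

This pair: a change of 0.3 kcal/mol in the difference, within the 0.5 kcal/mol that covers eight pairs in ten; the ranking is the same both times: the methoxycarbonyl member lies lower in electronic energy and in the zero-point-corrected energy.

How often such an estimate holds was counted on some computed cases of the class; for further cases it may hold less often.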